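The nitrone `CC(=O)/[CH:3]=[N+:6](/C)[O-:2]` carries an acetyl group on its carbon C3, and C3 is doubly bonded to N6, which bears a methyl group and the formally negative oxygen O2. The alkyne `COB(OC)[C:8]#[CH:5]` holds its two reacting carbons in a triple bond: C8 bears the boron atom with its two methoxy groups, and C5 bears a hydrogen atom. Of the four atoms that must find new partners, C3 and C8 carry the substituents, while O2 and C5 carry none.

These two molecules can meet in two ways, and each way closes a five-membered ring made of C3, N6, O2 and the two alkyne carbons. On the path named substituted carbon at oxygen, C3-C5 and O2-C8 form, giving `COB(OC)[C:8]1=[CH:5][C@@H:3](C(C)=O)[N:6](C)[O:2]1`, with boron on the ring carbon bonded to O2. On the path named substituted carbon at carbon, C3-C8 and O2-C5 form, giving `COB(OC)[C:8]1=[CH:5][O:2][N:6](C)[C@H:3]1C(C)=O`, with boron on the ring carbon bonded to C3. In both products C3-N6 has dropped to a single bond, and the triple bond between C5 and C8 has become a ring double bond.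

One might expect the boron-bearing C8 to be the electron-poor end of the alkyne, and C5 to keep more of the electron density, but that is mistaken, as the π-accepting boron makes C5 the electron-poor end. The forecaster reasoned that O2 would be the most nucleophilic atom of the nitrone, and that C3 would be its electrophilic end. It argued that C3 should go to C8 and that O2 should go to C5. The forecaster judged that bonding C5 to the acetyl-bearing C3 would be a poorer electronic match. The forecaster expected that the substituted carbon at carbon path would have the lower barrier, and it guessed a size for the gap.

The level is ωB97M-V/def2-TZVP//B3LYP-D3(BJ)/def2-SVP in the gas phase, the energies are given in electronic energy and a barrier is counted from the separated molecules, unless something else is named. On the ordering of the two barriers, the blind forecast that the substituted carbon at carbon path would have the lower barrier holds: the barrier in electronic energy above the separated molecules at ωB97M-V/def2-TZVP//B3LYP-D3(BJ)/def2-SVP in the gas phase on the substituted carbon at carbon path, 7.9 kcal/mol, is lower than that on the substituted carbon at oxygen path, 9.2 kcal/mol. The blind forecast of 3.0 kcal/mol for the gap by which the substituted carbon at carbon path would lie below the other, both barriers taken in electronic energy above the separated molecules at ωB97M-V/def2-TZVP//B3LYP-D3(BJ)/def2-SVP in the gas phase, came out 1.7 kcal/mol too large, which counts as a hit.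

Each path can now be followed to its transition state. In both, the reacting atoms form a ring of five atoms, and the non-reacting carbonyl group on C3 is s-trans, with its oxygen on the side of its bond to C3 away from the double bond C3-N6. How far have the new bonds come at each saddle point? The bond orders are of Wiberg's kind, in the IAO basis and the charges are IAO charges, at B3LYP-D3(BJ)/def2-SVP. C3-C5 stands at 45% of its change in bond order at the transition state of the substituted carbon at oxygen path, while O2-C8 stands at 24% of its change in bond order. At the transition state of the substituted carbon at oxygen path, C3-C5 is further along than O2-C8. On the other path, C3-C8 stands at 30% of its change in bond order at the transition state of the substituted carbon at carbon path, while O2-C5 stands at 38% of its change in bond order. The transition state is early in both paths.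

With both transition states described, the two paths can be weighed against each other. The substituted carbon at carbon path is favoured over the substituted carbon at oxygen path, of the paths computed, and the barrier in electronic energy above the separated molecules at ωB97M-V/def2-TZVP//B3LYP-D3(BJ)/def2-SVP in the gas phase of the substituted carbon at carbon path lies 1.3 kcal/mol below that of the substituted carbon at oxygen path. A share of the levels tried name the other path, a caution that belongs beside this verdict.

What distinguishes the two transition states in charge? At the nitrone carbon, the charge on C3 at the transition state of the substituted carbon at oxygen path, -0.07 e, and that at the transition state of the substituted carbon at carbon path, -0.07 e, are about the same. The path with O2 on C8 has O2 with a charge of -0.41 e at the transition state of the substituted carbon at oxygen path, C5 with a charge of -0.21 e and C8 with a charge of -0.11 e. The path with O2 on C5 has O2 with a charge of -0.39 e at the transition state of the substituted carbon at carbon path, C8 with a charge of -0.21 e and C5 with a charge of -0.11 e.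

The two ring products can be compared as well. The reaction energy in electronic energy between the separate, relaxed molecules of the two sides at ωB97M-V/def2-TZVP//B3LYP-D3(BJ)/def2-SVP in the gas phase on the substituted carbon at oxygen path, -45.1 kcal/mol, is higher than that on the substituted carbon at carbon path, -47.2 kcal/mol. A last comparison returns to the barriers, and here the barrier in electronic energy above the separated molecules at B3LYP-D3(BJ)/def2-SVP in the gas phase on the substituted carbon at oxygen path, 4.3 kcal/mol, and that on the substituted carbon at carbon path, 3.8 kcal/mol, are about the same.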